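Step to keep in mind: `COC(=O)[C:4]#[N+:5][S-:8].CO/[CH:1]=[CH:7]/C=O>>COC(=O)[C:4]1=[N:5][S:8][C@@H:7](C=O)[C@@H:1]1OC`. The forecaster thought at once of a three-atom dipole that would add across a carbon-carbon double bond and close a ring. The step drawn here, read from left to right, is a 1,3-dipolar cycloaddition of a nitrile sulfide to an alkene. Partner A is `COC(=O)[C:4]#[N+:5][S-:8]`, which bears C4, N5 and S8, and partner B is `CO/[CH:1]=[CH:7]/C=O`, which bears C1 and C7.

Reading the drawing first. C4 carries the ester group and stands at one end of the chain of C4, N5 and S8, with S8 at the other end. C1 carries the methoxy group and C7 carries the aldehyde, and a double bond joins these two carbons. In the product C4 is bonded to C1 and S8 is bonded to C7. The product holds a five-membered ring. The triple bond between C4 and N5 is drawn double there, and the double bond between C1 and C7 is drawn single.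

The forecaster reasoned that the ester group would pull density from C4 and make it the electrophilic end of the dipole. It expected S8 to stay the soft, nucleophilic end. The forecaster mistakenly expected the methoxy group to push density onto C1 and the aldehyde to withdraw it from C7, when in fact these groups make C7 the nucleophilic carbon and C1 the electrophilic one. On that mistaken premise, the pairing of C4 with C1 and of S8 with C7 would be electronically matched. The forecaster argued that this pairing should make the step facile. The forecaster concluded with one figure for the free-energy barrier above the complex of the two partners. The forecaster reasoned that large sulfur with its long bonds would put the partial S8-C7 bond at a visibly greater distance than the partial C4-C1 bond. The forecaster pictured a central transition state with both new bonds on their way, and it guessed one length for each.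

Now the calculation, geometry first. The path has a single stage. How far apart are the reacting atoms at the saddle point? The optimised structure has C4-C1 at 2.07 Å at the transition state. The forecast of 2.15 Å for C4-C1 was 0.08 Å too long, which counts as a hit. At the sulfur end, the same structure has S8-C7 at 2.78 Å. The forecast of 2.55 Å for S8-C7 was 0.23 Å too short. Next come C4-C1 at 1.53 Å at the product end of the path and S8-C7 at 1.87 Å.

What does it cost to reach that geometry? Barriers are counted from the complex of the two partners; unless something else is named they are given in free energy (low modes after Grimme, 1 atm), in the gas phase, at ωB97X-D/def2-TZVP//B3LYP-D3(BJ)/def2-SVP. Partner A asks for 17.3 kcal/mol of electronic energy to distort partner A into its transition-state shape at B3LYP-D3(BJ)/def2-SVP in the gas phase. Partner B asks for 7.6 kcal/mol of electronic energy to distort partner B into its transition-state shape at B3LYP-D3(BJ)/def2-SVP in the gas phase. Set against those is an electronic interaction energy of -20.6 kcal/mol between the two distorted partners at the transition state at B3LYP-D3(BJ)/def2-SVP in the gas phase. The 17.3 kcal/mol of electronic energy to distort partner A, the 7.6 kcal/mol of electronic energy to distort partner B and the electronic interaction energy of -20.6 kcal/mol between them add up to the barrier of 4.3 kcal/mol in electronic energy above the separated molecules at B3LYP-D3(BJ)/def2-SVP in the gas phase. On the free-energy side, the calculation arrives at a barrier of 19.2 kcal/mol in free energy (low modes after Grimme, 1 atm) above the complex of the two partners at ωB97X-D/def2-TZVP//B3LYP-D3(BJ)/def2-SVP in the gas phase. The blind forecast of 18.0 kcal/mol for the barrier in free energy (low modes after Grimme, 1 atm) above the complex of the two partners at ωB97X-D/def2-TZVP//B3LYP-D3(BJ)/def2-SVP in the gas phase was 1.2 kcal/mol too low, which counts as a hit. For the step as a whole, the computed figure is a reaction energy in free energy (low modes after Grimme, 1 atm) between the minima at the two ends of the path at ωB97X-D/def2-TZVP//B3LYP-D3(BJ)/def2-SVP in the gas phase that comes to -29.4 kcal/mol.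

How far have the bonds come at the saddle point? By bond order is meant the Wiberg bond order in the IAO basis, by charge the IAO charge, at B3LYP-D3(BJ)/def2-SVP. Between the partners, partner A has given up 0.03 e of charge at the transition state, and partner B has taken up 0.03 e of charge at the transition state. The forming bonds have a C4-C1 bond order of 0.37 at the transition state and an S8-C7 bond order of 0.21. The two multiple bonds of the drawing have a C4-N5 bond order of 2.06 and a C1-C7 bond order of 1.41. C4-C1 has made 39% of its change in bond order, and S8-C7 has made 23% of its change in bond order. The two forming bonds have made 31% of their change in bond order on average. The blind forecast that the transition state would be central does not hold: the transition state is early.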